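Which atoms make up the ring in which the bonds change? At the saddle point it is a ring of five reacting atoms, and the reaction as drawn names them: `C[C:3]#[N+:7][O-:1].c1coc([C:6]#[N:2])n1>>C[c:3]1[n:7][o:1][c:6](-c2ncco2)[n:2]1`.

As drawn, from left to right, this step is a 1,3-dipolar cycloaddition of a nitrile oxide to a nitrile.

What does the nitrile oxide bring? The nitrile oxide, `C[C:3]#[N+:7][O-:1]`, brings a chain of three reacting atoms: C3, N7 and O1. C3 bears a methyl group and is joined to N7 by a triple bond. N7 carries a formal positive charge. O1 is bonded to N7 alone and carries a formal negative charge.

What does the nitrile bring? The nitrile, `[N:2]#[C:6]c1ncco1`, brings the other two reacting atoms: C6 and N2, joined by a triple bond. This cyano group stands on a five-membered ring of three carbons, one oxygen and one nitrogen. C6 is attached to the ring carbon that lies between the ring oxygen and the ring nitrogen. The ring itself appears on the list of changing bonds nowhere.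

Which bonds change, and between which atoms? Two bonds form. C3-N2 is a new bond, from the carbon with the methyl group to the nitrogen of the cyano group. O1-C6 is a new bond, from the oxygen to the carbon of the cyano group. C3-N7 drops to a double bond. N2-C6 drops to a double bond. N7-O1 is drawn as a single bond on both sides of the reaction.

What is new in the product, `C[c:3]1[n:7][o:1][c:6](-c2ncco2)[n:2]1`? A second five-membered ring now stands beside the first, built from two carbons, two nitrogens and one oxygen. The formal charges on N7 and O1 are gone. C3 bears the methyl group, and C6 bears the original ring through a single bond.

B3LYP-D3(BJ)/def2-SVP, gas phase, for energies, geometries and harmonic frequencies alike; in this class two molecules meet at the saddle point, and both barriers count from the separated molecules. Added here is the change in zero-point energy, the energy that a molecule's vibrations keep even at absolute zero. This reaction's barrier: 10.1 kcal/mol in electronic energy, 10.7 kcal/mol with zero-point energy; the correction is +0.6 kcal/mol. Four in five of 56 counted reactions of the class show a correction from +0.4 kcal/mol to +1.2 kcal/mol, median +0.7 kcal/mol. Among these reactions a correction of +0.7 kcal/mol brought the electronic barrier to the one with zero-point energy, within a margin of 0.5 kcal/mol, in at least four cases in five. For this reaction the sum is 10.8 kcal/mol, the computed barrier 10.7 kcal/mol: a gap of 0.1 kcal/mol, inside the margin.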